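Question: how high is the barrier of the step `C[Si:8](C)(c1ccco1)[CH2:9][C:7]#[N:2]>>C[Si:8](C)(c1ccco1)[N:2]=[C:7]=[CH2:9]`, and what exactly does that number stand for?

In the reactant, Si8 carries two methyl groups, a furan ring bonded through a ring carbon, and the methylene carbon C9. C9 is bonded to C7 of the cyano group, whose nitrogen is N2. In the product the silicon with its three remaining groups sits on N2, and C9, C7 and N2 form a cumulated chain that ends in a terminal methylene group. The Si8-N2 bond forms and the Si8-C9 bond breaks. C9-C7 rises to a double bond, and C7-N2 is drawn triple on the left and double on the right. As drawn, from left to right, this step is a 1,3 shift of silicon from carbon to nitrogen in alpha-silyl nitriles.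

Three questions are open. How high does the saddle point stand in each kind of energy? What do other levels of theory give on the same geometries? What does a continuum solvent do to the number?

For the answer, what follows is electronic energy at ωB97M-V/def2-TZVP on geometries from B3LYP-D3(BJ)/def2-SVP in the gas phase, with each barrier counted from the reactant at its lowest located minimum, wherever nothing else is named. The calculation finds a barrier of 51.8 kcal/mol above the reactant at its lowest located minimum, in electronic energy at ωB97M-V/def2-TZVP//B3LYP-D3(BJ)/def2-SVP in the gas phase.

Zero-point energy is the next term, and the step then stands at a barrier of 50.5 kcal/mol above the reactant at its lowest located minimum, in electronic energy with zero-point energy at ωB97M-V/def2-TZVP//B3LYP-D3(BJ)/def2-SVP in the gas phase. Enthalpy comes next, with a barrier of 50.1 kcal/mol above the reactant at its lowest located minimum, in enthalpy at ωB97M-V/def2-TZVP//B3LYP-D3(BJ)/def2-SVP in the gas phase.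

The free energy of activation is the difference in Gibbs free energy between the saddle point and the starting minimum, for a stated temperature and standard state. This step has a barrier of 51.6 kcal/mol above the reactant at its lowest located minimum, in free energy (harmonic, 1 atm) at ωB97M-V/def2-TZVP//B3LYP-D3(BJ)/def2-SVP in the gas phase. A different treatment of the low modes gives a barrier of 51.2 kcal/mol above the reactant at its lowest located minimum, in free energy (low modes after Grimme, 1 atm) at ωB97M-V/def2-TZVP//B3LYP-D3(BJ)/def2-SVP in the gas phase. The standard state comes last, and for the harmonic treatment the step carries a barrier of 51.6 kcal/mol above the reactant at its lowest located minimum, in free energy (harmonic, 1 M) at ωB97M-V/def2-TZVP//B3LYP-D3(BJ)/def2-SVP in the gas phase. With the Grimme treatment of the low modes, the step carries a barrier of 51.2 kcal/mol above the reactant at its lowest located minimum, in free energy (low modes after Grimme, 1 M) at ωB97M-V/def2-TZVP//B3LYP-D3(BJ)/def2-SVP in the gas phase.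

Turning to the level of theory, on the geometries optimised at B3LYP-D3(BJ)/def2-SVP, the saddle point's and those of the minima on both sides, the barrier in electronic energy above the reactant at its lowest located minimum in the gas phase comes to 54.1 kcal/mol at B3LYP-D3(BJ)/def2-SVP, 53.0 kcal/mol at PBE0-D3(BJ)/def2-SVP, 56.6 kcal/mol at ωB97X-D/6-311+G(d,p) and 51.8 kcal/mol at ωB97M-V/def2-TZVP. Set against the geometry's own level, going from B3LYP-D3(BJ)/def2-SVP to PBE0-D3(BJ)/def2-SVP//B3LYP-D3(BJ)/def2-SVP, in electronic energy in the gas phase, lowers the barrier, counted from the reactant at its lowest located minimum, by 1.1 kcal/mol. Likewise, going from B3LYP-D3(BJ)/def2-SVP to ωB97X-D/6-311+G(d,p)//B3LYP-D3(BJ)/def2-SVP, in electronic energy in the gas phase, raises the barrier, counted from the reactant at its lowest located minimum, by 2.5 kcal/mol.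

The continuum solvents remain. For acetonitrile, at B3LYP-D3(BJ)/def2-SVP, in electronic energy, a conductor-like polarizable continuum model of acetonitrile in place of the gas phase raises the barrier, counted from the reactant at its lowest located minimum, by 2.0 kcal/mol. With the second model, at B3LYP-D3(BJ)/def2-SVP, in electronic energy, the SMD (solvation model based on density) continuum model of acetonitrile in place of the gas phase raises the barrier, counted from the reactant at its lowest located minimum, by 2.0 kcal/mol. For toluene, at B3LYP-D3(BJ)/def2-SVP, in electronic energy, a conductor-like polarizable continuum model of toluene in place of the gas phase raises the barrier, counted from the reactant at its lowest located minimum, by 1.1 kcal/mol. With the second model, at B3LYP-D3(BJ)/def2-SVP, in electronic energy, the SMD (solvation model based on density) continuum model of toluene in place of the gas phase moves the barrier, counted from the reactant at its lowest located minimum, by 0.9 kcal/mol: the two values count as about the same.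

What remains is where the step leads. The step shows a reaction energy that comes to 8.0 kcal/mol between the minima at the two ends of the path, in electronic energy at B3LYP-D3(BJ)/def2-SVP in the gas phase. The step has a reaction energy that comes to 9.5 kcal/mol between the minima at the two ends of the path, in electronic energy at ωB97M-V/def2-TZVP//B3LYP-D3(BJ)/def2-SVP in the gas phase.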